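`CS[C:1](=[S:4])[O:3][C@@H:9](C)[CH3:5]`

The ring of six reacting atoms at the saddle point of this step runs through H5, S4, C1, O3, C9 and C5, and every bond that changes lies in it: `CS[C:1](=[S:4])[O:3][C@@H:9](C)[CH3:5]>>CS[C:1]([SH:4])=[O:3].C[CH:9]=[CH2:5]`. As drawn, from left to right, this step is a Chugaev elimination. The reactant, `CS[C:1](=[S:4])[O:3][CH:9](C)[CH3:5]`, is one neutral molecule, a xanthate ester. Its C1 has three neighbours, all of them heteroatoms: S4 by a double bond, O3 by a single bond, and an unlabelled sulfur that carries a methyl group. O3 is the ester oxygen and joins C1 to C9. C9 is a secondary carbon: it bears one hydrogen and two methyl groups, which makes the whole alkyl part an isopropyl group. C5 is the carbon of one of these two methyl groups, and H5 is one of its three hydrogens. S4 is bonded to C1 alone and carries no hydrogen in the reactant. Two bonds break, H5-C5 and C9-O3, and one forms, H5-S4. The other three changes are changes of order. C1-S4 drops to a single bond and O3-C1 rises to a double bond. In `CS[C:1](=[O:3])[SH:4]`, C1 therefore bears a carbonyl oxygen, the thiol sulfur S4 with the former H5, and the methylthio sulfur. C5-C9 rises to a double bond in `[CH2:5]=[CH:9]C`, which is propene: C5 is now a methylene end, and C9 bears one hydrogen and the second methyl group. The methylthio group stands unchanged on both sides of the arrow. Both barriers count from the reactant at its lowest located minimum, at B3LYP-D3(BJ)/def2-SVP in the gas phase, with geometries and harmonic frequencies of that level; in this class one molecule passes through the saddle point. Zero-point energy is what a molecule's vibrations keep at absolute zero; a barrier takes in its change from starting point to saddle point. This reaction's barrier: 36.5 kcal/mol in electronic energy, 32.1 kcal/mol with zero-point energy; the correction is -4.4 kcal/mol. 109 reactions of the class are counted: their median correction is -4.5 kcal/mol, and four of five run from -5.2 kcal/mol to -3.6 kcal/mol. For a further reaction of the class: its electronic barrier less 4.5 kcal/mol, margin 0.9 kcal/mol: enough in at least four of five counted reactions. Here: 36.5 kcal/mol less 4.5 kcal/mol leaves 32.0 kcal/mol, against 32.1 kcal/mol computed: 0.1 kcal/mol apart, inside the margin.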